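`C[c:2]1[n:7][n:4][n:1](-c2ccc(C(F)F)cc2)[n:6]1`

The reactant is a five-membered ring of one carbon and four nitrogens, with a methyl group on C2 and, on N1, a phenyl ring that carries a difluoromethyl group at its para position. In the ring, C2 is bonded to N6 and N7, N4 to N7 and N1, and N1 to N6. The reaction to follow is `C[c:2]1[n:7][n:4][n:1](-c2ccc(C(F)F)cc2)[n:6]1>>C[C:2]#[N+:6][N-:1]c1ccc(C(F)F)cc1.[N:7]#[N:4]`. The bonds C2-N7 and N1-N4 break, N7 and N4 leave as dinitrogen, and N6 stays bonded to both C2 and N1. As drawn, from left to right, this step is a loss of dinitrogen from a 2,5-disubstituted tetrazole to a nitrile imine.

The forecaster argued that the ring would pay for two cleaved bonds and gain only part of the dinitrogen triple bond at the transition state. The methyl group and the aryl group were each expected to help a little, and the forecaster judged that neither effect would be large. The forecaster concluded that these terms would fix the height of the barrier. The forecaster reasoned that N1-N4 would be the weaker ring bond. It reasoned that in the reverse direction the carbon end of the nitrile imine should react more readily, so that N1-N4 should be the later bond to form there. Run forward, N1-N4 should therefore stretch first, with C2-N7 lagging in the same motion. The forecaster thought the step uphill and judged that both bonds would have to stretch before dinitrogen could separate; it concluded that the transition state should resemble the products. A single transition state was expected, and the two bonds should lengthen in one continuous motion.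

What follows is electronic energy at B3LYP-D3(BJ)/def2-SVP in the gas phase wherever nothing else is named, with each barrier counted from the minimum at the reactant end of the path. Throughout, by bond order is meant the Wiberg bond order in the IAO basis, by charge the IAO charge. For the ring bonds C2-N7 and N1-N4, 3% into the stretch of the path in which the bonds change, the electronic energy at B3LYP-D3(BJ)/def2-SVP in the gas phase stands at 12.1 kcal/mol above the minimum at the reactant end of the path; C2-N7 is 1.37 Å long (bond order 1.26), N1-N4 is 1.47 Å long (1.12).

Do C2-N7 and N1-N4 change together or one after the other? The blind forecast that N1-N4 would change before C2-N7 along the path holds: along the path C2-N7 lags behind N1-N4. N1-N4 is half changed at 31% of the stretch of the path in which the bonds change, and C2-N7 is half changed at 55% of that stretch.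

Where does the transition state lie? The transition state lies at 60% of that stretch. At this saddle point the calculation finds a 38.1 kcal/mol barrier in electronic energy above the minimum at the reactant end of the path at B3LYP-D3(BJ)/def2-SVP in the gas phase. Beside it stands a 45.8 kcal/mol barrier in electronic energy above the minimum at the reactant end of the path at ωB97M-V/def2-TZVP//B3LYP-D3(BJ)/def2-SVP in the gas phase. The blind forecast of 41.0 kcal/mol for the barrier in electronic energy above the minimum at the reactant end of the path at B3LYP-D3(BJ)/def2-SVP in the gas phase lies 2.9 kcal/mol over the calculated value. The blind forecast that the transition state would be late holds: judged by how far the bond changes have come, the transition state is late. On the shape of the path, the forecast that the path would run in one stage holds: the path has a single stage.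

Back on C2-N7 and N1-N4, 75% into the stretch of the path in which the bonds change, the electronic energy at B3LYP-D3(BJ)/def2-SVP in the gas phase stands at 34.4 kcal/mol above the minimum at the reactant end of the path; C2-N7 is 2.04 Å long (bond order 0.25), N1-N4 is 2.29 Å long (0.18). At 75% of that stretch the path is not yet at its end: the energy there lies 17.3 kcal/mol above the minimum at the product end of the path. The step has a reaction energy in electronic energy between the minima at the two ends of the path at B3LYP-D3(BJ)/def2-SVP in the gas phase that comes to 17.1 kcal/mol.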